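Read the groups off `COC(=O)[C@:5]12[C@H]([N+](=O)[O-])[C@H](C)[C@H:4]([CH:7]=[CH:1]1)[O:8][C:3]2=O>>COC(=O)[C:5]1=[CH:1][CH:7]=[CH:4][C@@H](C)[C@H]1[N+](=O)[O-].O=[C:3]=[O:8]` as drawn: C5 carries a methyl ester group, the carbon beside it carries the nitro group, the carbon beside C4 carries a methyl group, and C4 itself bears one hydrogen. The step drawn here, read from left to right, is a retro-Diels-Alder loss of carbon dioxide from the bicyclic adduct of a 2-pyrone and an alkene. What kind of skeleton is the reactant? It is a bicycle with C5 and C4 as its bridgeheads. Three bridges join them: the alkene C1-C7, the lactone bridge of C3 and O8 with a carbonyl oxygen on C3, and the saturated two-carbon bridge that holds the nitro and methyl groups. Any two of these bridges close a six-membered ring with the bridgeheads. Which bonds have to go? Two bonds break, C5-C3 and C4-O8, and both tie the lactone bridge to a bridgehead. That bridge leaves as carbon dioxide, made of C3, O8 and the carbonyl oxygen, and O8-C3 rises to a double bond. What is new in the other product? It is a single six-membered carbon ring, a cyclohexadiene. C5-C1 and C7-C4 each rise to a double bond, and C1-C7 drops to a single bond. The diene runs from C5 through C1 and C7 to C4, with the ester group on its C5 end and a hydrogen on its C4 end. Counted from the reactant at its lowest located minimum: electronic energies, gas phase, geometries from B3LYP-D3(BJ)/def2-SVP throughout. At B3LYP-D3(BJ)/def2-SVP this step's barrier is 28.4 kcal/mol, at B3LYP-D3(BJ)/def2-TZVP 25.9 kcal/mol: a move by -2.5 kcal/mol. Over 244 steps of the class, computed alike, that change has a median of -2.4 kcal/mol; its middle eight tenths run from -3.0 kcal/mol to -1.9 kcal/mol: this step lies inside that span. For a next step computed alike expect the barrier at B3LYP-D3(BJ)/def2-TZVP within 0.6 kcal/mol of its barrier at B3LYP-D3(BJ)/def2-SVP plus the class's median: it held in eight of ten or more of these steps. If nothing is added, this step's barrier at B3LYP-D3(BJ)/def2-SVP is 2.5 kcal/mol off the one at B3LYP-D3(BJ)/def2-TZVP; adding the median gives 26.0 kcal/mol and leaves 0.1 kcal/mol: within the allowance. This step belongs to the 244 steps counted. This step's barrier is better taken from ωB97M-V/def2-TZVP, which on the same geometries gives 35.1 kcal/mol.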